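`CO[C:8](=[CH2:4])/[CH:3]=[CH:2]/CCC/[CH:9]=[CH:6]/C(F)(F)F`

Start with the substituents: a methoxy group sits on C8 and a trifluoromethyl group sits on C6, in the reaction as drawn, `CO[C:8](=[CH2:4])/[CH:3]=[CH:2]/CCC/[CH:9]=[CH:6]/C(F)(F)F>>CO[C:8]1=[CH:3][C@@H:2]2CCC[C@H:9]2[C@H:6](C(F)(F)F)[CH2:4]1`. As drawn, from left to right, this step is an intramolecular Diels-Alder reaction.

Everything happens within one open-chain molecule. C8 carries the methoxy group through its oxygen, and it is double-bonded to C4, a terminal methylene with two hydrogens and no other substituent. C8 is also joined by a single bond to C3, and C3, which bears one hydrogen, is double-bonded to C2. The four carbons C4, C8, C3 and C2 make up the diene. C2 bears one hydrogen and a chain of three methylene groups. That chain ends at C9, which bears one hydrogen and is double-bonded to C6. This second alkene is the dienophile, and C6 bears one hydrogen and the trifluoromethyl group.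

Two bonds form. C4-C6 joins the methylene end of the diene to the carbon holding the trifluoromethyl group, and C2-C9 joins the two carbons that hold the chain. C4-C8 drops to a single bond, C3-C2 drops to a single bond and C6-C9 drops to a single bond, while C8-C3 rises to a double bond.

New in the product is a six-membered carbocycle fused to a five-membered ring, the two sharing the C2-C9 bond. The methoxy group now stands on a ring double bond, at C8, with C3 at the other end of that bond. C2, C9 and C6 are new stereocentres, and C4 is now a ring methylene.

Barriers from the reactant at its lowest located minimum, in electronic energy, in the gas phase, on geometries optimised at B3LYP-D3(BJ)/def2-SVP. Between M06-2X/def2-TZVP and ωB97M-V/def2-TZVP this step's barrier moves by 0.0 kcal/mol: from 28.9 kcal/mol to 28.9 kcal/mol. Eight of ten of the 329 steps of its class computed alike show a move between -0.2 kcal/mol and +0.7 kcal/mol, with a median of +0.2 kcal/mol: this step lies inside that span. The class's median move, +0.2 kcal/mol, is small: what counts on a next step of this class computed alike is the allowance: the barrier at M06-2X/def2-TZVP with the median added came within 0.5 kcal/mol of the barrier at ωB97M-V/def2-TZVP in eight of ten or more of these steps. For this step the sum is 29.1 kcal/mol and the barrier at ωB97M-V/def2-TZVP 28.9 kcal/mol: 0.2 kcal/mol apart, within the allowance.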